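`c1(ccccc1)[CH:8]([CH:6]1[CH2:1][CH2:7][N:5]([CH2:9][CH2:2]1)/[C:3](=N/[H])[CH2:4]C)c1ccccc1`

The molecule holds a piperidine ring and a pair of benzene rings, and these are joined through one carbon. Both benzene rings are bonded to C8, and C8 is bonded to C6 of the piperidine, the ring carbon opposite the ring nitrogen N5. N5 carries the other substituent through the amidine carbon C3, which bears an imine nitrogen with its hydrogen and an ethyl group attached through C4. Drawn out, it reads `c1(ccccc1)[CH:8]([CH:6]1[CH2:1][CH2:7][N:5]([CH2:9][CH2:2]1)/[C:3](=N/[H])[CH2:4]C)c1ccccc1`.

The exam question concerns the motion of the ring itself. The step is a piperidine ring moving out of its chair. Every bond stays in place throughout, and the change lies in how the ring atoms fold. Both energies and geometries were obtained with a neural network potential, OrbMol v2. The atoms that fold are C7-C1-C6-C2-C9-N5, which is the whole ring. The diphenylmethyl group rides on C6 at one end, and the amidine unit sits on N5 at the other, joined to the folding atoms through the C3-N5 bond.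

The drawing leaves several matters open. Where does C8 stand on the starting ring? What shape does the ring take at the end of the step? Does N5 stay pyramidal or open out along the way, and does the amidine unit stay in one plane with it at the top? What does the passage cost?

The potential was fitted to ωB97M-V with def2-TZVPD. The shapes come first, taken point by point. In the chair, C8 on C6 is equatorial. The ring begins as a chair and finishes as a twist-boat. The total of the bond angles around N5 is about 350° in the chair, 360° at the top and about 355° in the twist-boat. The departure from flat about C3-N5 measures about 5° at the top.

The energies follow from these three points. Values are gas-phase electronic energy, counted from the starting minimum. The ring passes over a barrier of 6.7 kcal/mol. The path started from one initial conformer. The step ends 4.0 kcal/mol above its start, and the twist-boat faces a return barrier of 2.7 kcal/mol. This is the first leg of a ring inversion; the way on to the other chair was not computed.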